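`C[B:1](C)[C@H:2]1[CH:4]=[CH:9][CH:7]=[C:6]1c1ccoc1`

Two methyl groups sit on boron B1, B1 sits on the ring carbon C2, and right next to C2 stands C6 with a furan ring on it: `C[B:1](C)[C@H:2]1[CH:4]=[CH:9][CH:7]=[C:6]1c1ccoc1>>C[B:1](C)[C@@H:4]1[CH:2]=[C:6](c2ccoc2)[CH:7]=[CH:9]1`. The step drawn here, read from left to right, is a [1,5]-sigmatropic shift of a boryl group around a cyclopentadiene ring.

What do you have on the left? A ring of five carbons: C2, C4, C9, C7 and C6. C2 is the one saturated ring carbon, and it carries a hydrogen and the boron. The two ring double bonds are C4-C9 and C7-C6, joined by the single bond C9-C7. C4, C9 and C7 carry one hydrogen each, while C6 carries the furan ring and no hydrogen. The furan ring is joined through a carbon with no bond to the furan oxygen. Boron has three bonds here: two to the methyl carbons and one to C2.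

Which atom takes the boron? C2 has two ring neighbours, C6 with its furan ring and C4 with its hydrogen, and the boron ends up on C4. B1-C4 forms and B1-C2 breaks. What happens to the ring bonds? C2-C6 rises to a double bond, and C9-C7 rises to a double bond. C4-C9 drops to a single bond, and C7-C6 drops to a single bond.

What is new on the right? C4 is now the saturated ring carbon, bearing a hydrogen and the dimethylboryl group, and C2 now stands between C4 and the furan-bearing C6.

Geometries from B3LYP-D3(BJ)/def2-SVP; on them electronic energies in the gas phase, barriers from the reactant at its lowest located minimum. The barrier of this step: 3.4 kcal/mol at M06-2X/def2-TZVP; 4.1 kcal/mol at ωB97M-V/def2-TZVP; the move, +0.7 kcal/mol. The 44 steps of its class computed alike show +0.6 kcal/mol in the median for that change, eight of ten between 0.0 kcal/mol and +0.9 kcal/mol: this step lies inside that span. In eight of ten or more of these steps the class's median, added to the barrier at M06-2X/def2-TZVP, gave the barrier at ωB97M-V/def2-TZVP to within 0.6 kcal/mol: on a next step of the class computed alike allow for that much. This step's own sum, 4.0 kcal/mol, misses its barrier at ωB97M-V/def2-TZVP by 0.1 kcal/mol: within the allowance; taken as it is, the barrier at M06-2X/def2-TZVP misses that at ωB97M-V/def2-TZVP by 0.7 kcal/mol; this step is one of the 44 steps counted.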